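What does it cost to close this ring, and what does the closure return? Here is the step as drawn, with labels on the reacting atoms: `O=C(N(Cc1c([c:8]cc(c1)Cl)N(C(=O)c1ncccc1)C[CH:7]=[CH2:4])CC)c1cc(cc(c1)Cl)Cl>>c12c(CN(C(=O)c3cc(Cl)cc(c3)Cl)CC)cc(c[c:8]1[C@@H:7](CN2C(c1ccccn1)=O)[CH2:4])Cl`. As drawn, the step is an attack of an aryl radical on an allyl group that closes a five-membered ring.

What can be read off the structures before any energy? C8 is the aryl carbon that carries the unpaired electron. Its ring neighbour bears a nitrogen, and that nitrogen holds the allyl group and a carbonyl group joined to a pyridine ring. Inside the allyl group, C7 is the inner alkene carbon and C4 the terminal methylene end. The ring carbon on the other side of the nitrogen-bearing carbon holds a methylene group tied to a second nitrogen, which bears an ethyl group and a dichlorobenzoyl group. A chlorine stands meta to C8.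

One new bond is drawn: C7-C8 forms. No bond is drawn as breaking, and C4-C7 drops to a single bond. In the product, C4 carries the unpaired electron, outside the new ring.

How close are C7 and C8 at the saddle, and what has happened to the double bond there? The saddle point shows C7-C8 measuring 2.28 Å in the transition structure, against C7-C8 at 1.51 Å at the product end of the path. The alkene bond measures C4-C7 at 1.32 Å at the start of the path, then C4-C7 at 1.35 Å in the transition structure, and C4-C7 at 1.48 Å in the path's last minimum.

Only now can energies be asked for. Here, counting starts at the minimum on the reactant side, with gas-phase electronic energy. A neural network potential named OrbMol v2 produced both energies and geometries.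

How high is the climb to that saddle point? The computation yields a 4.4 kcal/mol barrier. And where does the step finish? The ring closure has a reaction energy that comes to -33.7 kcal/mol between the two end minima. The barrier comes from one starting conformer. The potential was trained to match ωB97M-V with def2-TZVPD.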